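I begin with what the forecaster could see. It could see the structures, the bonds that change, the level and the medium. It could see no computed number. I write the reaction down: `CC(=O)[CH:5]=[N+:6]=[N-:2].C[C:7](C)=[CH:9]C1CC1>>CC(=O)[C@H:5]1[N:6]=[N:2][C@@H:9](C2CC2)[C:7]1(C)C`. As drawn, from left to right, this step is a 1,3-dipolar cycloaddition of a diazo compound to an alkene. Partner A is `CC(=O)[CH:5]=[N+:6]=[N-:2]`, which bears N2, C5 and N6, and partner B is `C[C:7](C)=[CH:9]C1CC1`, which bears C7 and C9.

I read the drawing atom by atom. N6 sits between C5 and N2. C5 carries the acetyl group and one hydrogen. C7 carries two methyl groups. C9 carries the cyclopropyl group and one hydrogen. Two bonds form: C5-C7 and N2-C9. C7-C9 drops to a single bond. C5-N6 drops to a single bond. The product shows a double bond between N6 and N2. Its ring has five atoms: C5, N6, N2, C9 and C7.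

Now the forecaster's reasoning. It reasoned, probably wrongly, that the acetyl group would make C5 the electrophilic end of the dipole, a role that usually falls to the terminal nitrogen. It mistook N2 for the nucleophilic end, which in a diazo compound is the carbon, here C5. It expected the alkene to be electron-rich. It judged that the pairing would not be strongly matched. The two methyl groups on C7 should add cost at the forming carbon-carbon bond. From these points it guessed a height for the barrier above the complex. It expected C5-C7 to be the more advanced of the forming bonds. It expected N2-C9 to trail. It concluded that both would still be long, with the ring far from closed. The transition state should therefore be early.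

I turn to the calculation and take the lengths one at a time. The optimised saddle point holds C5-C7 measuring 2.27 Å at the transition state. The forecast of 2.22 Å for C5-C7 turned out 0.05 Å too short, which counts as a hit. The other forming bond is next. In the same structure I find N2-C9 measuring 2.16 Å. The forecast of 2.42 Å for N2-C9 turned out 0.26 Å too long. For scale, I want the finished ring. It has C5-C7 measuring 1.56 Å at the product end of the path and N2-C9 measuring 1.49 Å.

Lengths alone leave me short of a measure of progress. I commit to bond orders. Charges are IAO charges and bond orders are Wiberg bond orders in the IAO basis, at B3LYP-D3(BJ)/def2-SVP. The new bonds come with C5-C7 with a bond order of 0.34 at the transition state and N2-C9 with a bond order of 0.36. The bonds already in place come with C5-N6 with a bond order of 1.21, C7-C9 with a bond order of 1.45 and N6-N2 with a bond order of 2.24.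

How far have the forming bonds come? C5-C7 stands at 36% of its change in bond order. N2-C9 stands at 38% of its change in bond order. The two forming bonds have made 37% of their change in bond order on average. The blind forecast that the transition state would be early holds: the saddle point is early.

What about the sequence of the two bonds? N2-C9 and C5-C7 are about equally far along at the transition state, with a synchronicity of 0.98 at the transition state. The path has a single stage.

Now the energies. Unless something else is named, barriers are counted from the complex of the two partners and given in free energy (harmonic, 1 atm), in the gas phase, at M06-2X/def2-TZVP//B3LYP-D3(BJ)/def2-SVP. I look at the frontier orbitals before any barrier. The HOMO of partner B at -6.0 eV at B3LYP-D3(BJ)/def2-SVP faces the LUMO of partner A at -2.2 eV at B3LYP-D3(BJ)/def2-SVP. The gap from the HOMO of partner B to the LUMO of partner A at B3LYP-D3(BJ)/def2-SVP, 3.8 eV, is smaller than the gap from the HOMO of partner A to the LUMO of partner B at B3LYP-D3(BJ)/def2-SVP, 7.5 eV.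

What does it cost to bend the partners into shape? The electronic distortion energy of partner A at B3LYP-D3(BJ)/def2-SVP in the gas phase, 26.3 kcal/mol, is larger than that of partner B, 12.5 kcal/mol. Against that cost stands an electronic interaction energy of -21.2 kcal/mol between the two distorted partners at the transition state at B3LYP-D3(BJ)/def2-SVP in the gas phase.

I note the overall step next. It comes to a -10.4 kcal/mol reaction energy between the minima at the two ends of the path, in free energy (harmonic, 1 atm) at M06-2X/def2-TZVP//B3LYP-D3(BJ)/def2-SVP in the gas phase. Then I take the climb in electronic terms, where the calculation has a 17.7 kcal/mol barrier above the separated molecules, in electronic energy at B3LYP-D3(BJ)/def2-SVP in the gas phase.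

One number remains, the one I came for. The calculation arrives at a 33.7 kcal/mol barrier above the complex of the two partners, in free energy (harmonic, 1 atm) at M06-2X/def2-TZVP//B3LYP-D3(BJ)/def2-SVP in the gas phase. The blind forecast of 22.0 kcal/mol for the barrier in free energy (harmonic, 1 atm) above the complex of the two partners at M06-2X/def2-TZVP//B3LYP-D3(BJ)/def2-SVP in the gas phase turned out 11.7 kcal/mol too low.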